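`CC(N)(C[CH:6](C)C)[C:1](=O)[OH:5]`

C1 is the carbon of a carboxylic acid group, bearing a carbonyl oxygen and the hydroxyl oxygen O5. Its neighbour is a carbon that bears an amino group, a methyl group and a methylene group, and that methylene group is attached to C6, a carbon with two methyl groups and the hydrogen H6. Drawn out, the reaction is `CC(N)(C[CH:6](C)C)[C:1](=O)[OH:5]>>CC1(N)C[C:6](C)(C)[C:1]1=O.[OH2:5]`. A carbon-carbon bond forms, a hydrogen-oxygen bond forms, a carbon-hydrogen bond breaks and a carbon-oxygen bond breaks: this step and the other members of its class, steps that start from one molecule, taken from two public data sets and computed anew, share this pattern of bonds. Membership goes by the changing bonds and by which of them share an atom, not by what else the molecule bears; the largest member has 10 non-hydrogen atoms.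

The left side is one molecule, `C[CH:6](C)CC(C)(N)[C:1](=O)[OH:5]`, an amino acid whose side chain ends at the branched carbon C6. Along the chain, two carbons stand between C1 and C6: the amino-bearing carbon and the methylene carbon. On the right side stand two molecules. The hydroxyl group departs from C1: the C1-O5 bond breaks. C6 gives up its hydrogen: the C6-H6 bond breaks. That hydrogen passes to the oxygen: the O5-H6 bond forms, and O5 departs with its two hydrogens as water, `[OH2:5]`. The two carbons join: the C6-C1 bond forms. At the saddle point, C1, O5, H6 and C6 form a ring of four atoms.

New in the other product, `C[C:6]1(C)CC(C)(N)[C:1]1=O`, is a four-membered ring of carbons, closed by the C6-C1 bond. C1 is now a ketone carbon, and C6 bears C1 in place of H6.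

The two barriers told here count from the minimum at the reactant end of the path; in this class one molecule passes through the saddle point; all at B3LYP-D3(BJ)/def2-SVP in the gas phase, the geometries and harmonic frequencies too. The energy that vibrations keep at absolute zero, the zero-point energy, differs between starting point and saddle point: that difference is added to the electronic barrier. For this step the calculation gives 84.7 kcal/mol in electronic energy and 79.3 kcal/mol with zero-point energy: its correction is -5.4 kcal/mol. The class is counted over 34 steps: their median correction is -5.5 kcal/mol, and four in five of them fall between -6.7 kcal/mol and -3.9 kcal/mol; the step told here lies inside that range. An estimate for a further step of the class: its electronic barrier with 5.5 kcal/mol taken off, give or take 1.6 kcal/mol; at least four counted steps in five bear that out. What the median correction gives here, 79.2 kcal/mol, misses the computed 79.3 kcal/mol by 0.1 kcal/mol: inside the margin.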